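`C[C:2](=[CH2:1])[CH2:9][S@:7](C)=[N:4]C(=O)c1cccc(Cl)c1`

C1-N4 has to be made and C9-S7 has to be broken in the reaction `C[C:2](=[CH2:1])[CH2:9][S@:7](C)=[N:4]C(=O)c1cccc(Cl)c1>>C[C:2]([CH2:1][N:4](C(=O)c1cccc(Cl)c1)[S:7]C)=[CH2:9]`. The step drawn here, read from left to right, is a [2,3] rearrangement of an allyl sulfilimine to an N-allyl sulfenamide. On the left stands the sulfilimine `[CH2:1]=[C:2](C)[CH2:9][S@:7](C)=[N:4]C(=O)c1cccc(Cl)c1`. Its sulfur, S7, is drawn as a stereocentre with three neighbours: C9 of the allyl unit, a methyl group and N4, and the drawing gives it a double bond to N4. The nitrogen N4 carries an acyl group, and on the reactant side it has no bond to the allyl unit. That acyl group is a benzoyl group: its carbonyl carbon is bonded to N4 and to a benzene ring, and the ring bears chlorine at the meta position. The allyl unit runs from C9, a methylene bonded to S7, through C2, which bears a methyl group, to C1, a terminal methylene joined to C2 by the double bond. On the right stands its isomer, the sulfenamide `[CH2:9]=[C:2](C)[CH2:1][N:4]([S:7]C)C(=O)c1cccc(Cl)c1`. Here N4 has three partners: C1, S7 and the carbonyl carbon of the benzoyl group. The sulfur S7 has two neighbours, N4 and its methyl group, and it is drawn with no stereodescriptor; the sulfur-nitrogen bond is drawn single. In the carbon chain, C1-C2 drops to a single bond and C2-C9 rises to a double bond. C9 is the terminal methylene of the product, and C1 is a methylene between C2 and N4. The comparison is of electronic energies in the gas phase; each reaction energy is taken between the reactant and the product, each at its lowest located minimum; the geometries come from B3LYP-D3(BJ)/def2-SVP and stay the same at both levels. The reaction energy of this step is -22.8 kcal/mol at B3LYP-D3(BJ)/def2-SVP, -16.7 kcal/mol at ωB97M-V/def2-TZVP; that is a shift of +6.1 kcal/mol. In this class, with 70 steps counted, the same change of level shifts the reaction energy by +6.8 kcal/mol in the median, by +5.8 kcal/mol to +8.2 kcal/mol in eight of ten; this step is among those counted and lies inside that span. For a further step in this class, add 6.8 kcal/mol to the value at B3LYP-D3(BJ)/def2-SVP, and the result estimates that step's reaction energy at ωB97M-V/def2-TZVP, usually to within 1.4 kcal/mol, as far as that span reaches from the median; the margin tells how well the one level can stand in for the other in this class, not how accurate either is. Worked on this step, -22.8 kcal/mol plus 6.8 kcal/mol makes -16.0 kcal/mol; the calculation at ωB97M-V/def2-TZVP has -16.7 kcal/mol; the two values lie 0.7 kcal/mol apart, inside the margin; without the median shift the two values lie 6.1 kcal/mol apart.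

How often such an estimate holds was counted on some computed cases of the class; for further cases it may hold less often.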